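`O=[N+]([O-])c1ccc[c:2]2c1[c:1]([C:10](=[O:3])[O-:9])[n:5][o:7]2`

Let us look at C10-C1 and N5-O7 in the nitro member, `O=[N+]([O-])c1ccc[c:2]2c1[c:1]([C:10](=[O:3])[O-:9])[n:5][o:7]2>>[O:3]=[C:10]=[O:9].O=[N+]([O-])c1ccc[c:2]([O-:7])c1[C:1]#[N:5]`. Both of these bonds break, and the drawing shows no bond forming between atoms that were apart. C10 stands on C1 as a carboxylate, with O3 and O9 on it and the negative charge drawn on O9. C1, N5 and O7 belong to a five-membered ring, closed through C2 and a ring-fusion carbon, and that ring shares an edge with a benzene ring. On the right of the arrow, C10 leaves with O3 and O9 as carbon dioxide, C1 and N5 are the cyano group, and O7 stands on C2 carrying the negative charge.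

All of that is common to the series. The fluoro member, `[O:3]=[C:10]([O-:9])[c:1]1[n:5][o:7][c:2]2cccc(F)c12`, the methoxycarbonyl member, `COC(=O)c1ccc[c:2]2[o:7][n:5][c:1]([C:10](=[O:3])[O-:9])c12`, the acetyl member, `CC(=O)c1ccc[c:2]2[o:7][n:5][c:1]([C:10](=[O:3])[O-:9])c12`, and the tert-butyl member, `CC(C)(C)c1ccc[c:2]2[o:7][n:5][c:1]([C:10](=[O:3])[O-:9])c12`, join the nitro member on the board. What varies is one group on the benzene ring, and in each member it stands on the carbon next to the ring-fusion carbon that carries C1. That carbon lies two bonds from C1 and three from C10. In the product, the ring carbon bearing the cyano group has C2 on one side and the carbon of the varied group on the other. We can sort the members by the atom that joins the group to the ring: a carbonyl carbon in the methoxycarbonyl and acetyl members, a carbon with three methyl groups in the tert-butyl member, nitrogen in the nitro member, and fluorine in the fluoro member.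

How high is the climb in each, and what moves along with it from member to member? We agree on a convention for the board: energies are given in electronic energy at ωB97M-V/def2-TZVP//B3LYP-D3(BJ)/ma-def2-SVP (with p functions on hydrogen) in a conductor-like polarizable continuum model of acetonitrile, unless something else is named, and a barrier is counted from the reactant at its lowest located minimum; the geometries were optimised in that medium too. We start with two members side by side: the barrier in electronic energy above the reactant at its lowest located minimum at ωB97M-V/def2-TZVP//B3LYP-D3(BJ)/ma-def2-SVP (with p functions on hydrogen) in a conductor-like polarizable continuum model of acetonitrile for the nitro member, 26.5 kcal/mol, and that for the fluoro member, 26.1 kcal/mol, are about the same. Beside them we write a 27.5 kcal/mol barrier in electronic energy above the reactant at its lowest located minimum at ωB97M-V/def2-TZVP//B3LYP-D3(BJ)/ma-def2-SVP (with p functions on hydrogen) in a conductor-like polarizable continuum model of acetonitrile for the methoxycarbonyl member. For the two remaining members, the highest barriers in electronic energy above the reactant at its lowest located minimum at ωB97M-V/def2-TZVP//B3LYP-D3(BJ)/ma-def2-SVP (with p functions on hydrogen) in a conductor-like polarizable continuum model of acetonitrile in the series are about the same: 29.1 kcal/mol for the acetyl member and 28.9 kcal/mol for the tert-butyl member. The series spans a range of 3.0 kcal/mol between the lowest and the highest value of the barrier in electronic energy above the reactant at its lowest located minimum at ωB97M-V/def2-TZVP//B3LYP-D3(BJ)/ma-def2-SVP (with p functions on hydrogen) in a conductor-like polarizable continuum model of acetonitrile in the series. Next to that we note a range of 5.1 kcal/mol between the lowest and the highest value of the barrier in electronic energy above the reactant at its lowest located minimum at B3LYP-D3(BJ)/ma-def2-SVP (with p functions on hydrogen) in a conductor-like polarizable continuum model of acetonitrile in the series.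

Now one quantity at a time. How long is C10-C1 at the transition state in each member? In rising order of the length of C10-C1 at the transition state: the fluoro member, 1.82 Å; the methoxycarbonyl member, 1.87 Å, and the nitro member, 1.87 Å, and the acetyl member, 1.89 Å, about the same; the tert-butyl member, 1.99 Å. Does that distance go along with the barrier in these five? Among the five members, in every pair that differs in both, the lower barrier in electronic energy above the reactant at its lowest located minimum at ωB97M-V/def2-TZVP//B3LYP-D3(BJ)/ma-def2-SVP (with p functions on hydrogen) in a conductor-like polarizable continuum model of acetonitrile goes with the shorter C10-C1 distance at the transition state; in two further pairs the barrier differs though that distance does not.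

Our next question concerns how the two breaking bonds share out their change. We need one definition for that: the bond orders are of Wiberg's kind, in the IAO basis, at B3LYP-D3(BJ)/ma-def2-SVP (with p functions on hydrogen). Where along the path does the transition state stand? The transition state is central in all five members. And how evenly do the two bonds change from member to member? In rising order of the synchronicity at the transition state: the fluoro member, 0.82; the methoxycarbonyl member, 0.88, and the acetyl member, 0.89, and the nitro member, 0.89, about the same; the tert-butyl member, 0.99.

Let us take the fluoro member apart: at the transition state of the fluoro member, C10-C1 is less advanced than N5-O7. In its numbers, C10-C1 has covered 45% of the way to its product bond order at the transition state of the fluoro member, and N5-O7 has covered 64% of the way to its product bond order. Turning to the tert-butyl member, C10-C1 has covered 56% of the way to its product bond order at the transition state of the tert-butyl member, and N5-O7 has covered 57% of the way to its product bond order.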